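I start with the drawing. Here is one member, with labels: `COC(=O)C[C@:9]12[N:3]=[N:11][C@H:6]([N:5]=[N:4]1)[CH:8]=[C:7]2C`. I see two bridgehead carbons, C9 and C6. C6 carries a hydrogen. C9 carries the group that varies, here (methoxycarbonyl)methyl. Right beside C9 stands C7, which carries a methyl group and is doubly bonded to C8. Three bridges join C9 and C6: C7 and C8 in one, N3 and N11 in the second, N4 and N5 in the third. Both nitrogen bridges are drawn with a nitrogen-nitrogen double bond. The ring through C9, N3, N11, C6, C8 and C7 has six atoms.

Now the reaction as drawn: `COC(=O)C[C@:9]12[N:3]=[N:11][C@H:6]([N:5]=[N:4]1)[CH:8]=[C:7]2C>>COC(=O)C[c:9]1[n:3][n:11][cH:6][cH:8][c:7]1C.[N:5]#[N:4]`. I read it plainly. Two bonds break, C9-N4 and N5-C6. N4 and N5 leave as `N#N`. The six-membered ring stays behind as `COC(=O)Cc1nnccc1C`. All four members do this, and both breaking bonds start at a bridgehead.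

What differs? Only the group on C9, one of the two carbons that lets go of the nitrogen bridge. The other three reactants are `C[C:7]1=[CH:8][C@H:6]2[N:5]=[N:4][C@:9]1(CO)[N:3]=[N:11]2`, `CC[C@:9]12[N:4]=[N:5][C@H:6]([CH:8]=C1C)[N:11]=[N:3]2` and `CCC[C@:9]12[N:4]=[N:5][C@H:6]([CH:8]=C1C)[N:11]=[N:3]2`. All four groups reach C9 through a methylene carbon. I sort them by what that carbon carries. In the ethyl member it carries a methyl group, and in the propyl member a two-carbon chain. These two are plain carbon chains. In the hydroxymethyl member it carries a hydroxyl group. In the (methoxycarbonyl)methyl member it carries the ester carbon with its two oxygens. That gives me two pairs, one without oxygen and one with it.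

Before any number, I take up the forecaster's reasoning from these structures. The forecaster assumed that any difference in barrier would come from the group on C9. The forecaster reasoned that ethyl and propyl would have a minimal and nearly identical effect. The forecaster judged that propyl would lie very slightly below ethyl, since the longer chain could fold back over the departing dinitrogen and pick up a little contact. The forecaster argued that the ester would make the loss of electron density at C9 less comfortable. The forecaster thought that the carbonyl oxygen might also coordinate weakly to a diazene nitrogen in the reactant. Both effects should push this barrier a little above the two plain chains. The hydroxymethyl barrier was expected to be the highest of the four. The forecaster pictured the hydroxyl hydrogen reaching for N4 or N3 in the compact reactant. That contact should be largely lost at the transition state, and the reactant would then be favoured over the saddle point.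

Now I need energies. The level is ωB97M-V/def2-TZVP//B3LYP-D3(BJ)/def2-SVP in the gas phase, the energies are given in electronic energy and a barrier is counted from the reactant at its lowest located minimum, unless something else is named.

For the four barriers, the blind forecast that the barriers would rise in the order the propyl member, the ethyl member, the (methoxycarbonyl)methyl member and the hydroxymethyl member stays open: the calculation does not settle it: in rising order of the barrier in electronic energy above the reactant at its lowest located minimum at ωB97M-V/def2-TZVP//B3LYP-D3(BJ)/def2-SVP in the gas phase: the (methoxycarbonyl)methyl member, 1.9 kcal/mol, and the ethyl member, 1.9 kcal/mol, and the propyl member, 1.9 kcal/mol, and the hydroxymethyl member, 2.5 kcal/mol, about the same. Across the series that leaves me with a range of 0.6 kcal/mol between the lowest and the highest value of the barrier in electronic energy above the reactant at its lowest located minimum at ωB97M-V/def2-TZVP//B3LYP-D3(BJ)/def2-SVP in the gas phase in the series.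

I take one other quantity at a time. The reaction energy comes next. In rising order of the reaction energy in electronic energy between the separate, relaxed molecules of the two sides at ωB97M-V/def2-TZVP//B3LYP-D3(BJ)/def2-SVP in the gas phase: the (methoxycarbonyl)methyl member, -62.6 kcal/mol; the ethyl member, -61.2 kcal/mol, and the propyl member, -61.1 kcal/mol, and the hydroxymethyl member, -60.5 kcal/mol, about the same.

Now I go to the saddle point itself, and for that I need bond orders. The bond orders are of Wiberg's kind, in the IAO basis, at B3LYP-D3(BJ)/def2-SVP. The transition state is early in all four members.

I begin with the ester-bearing group on C9 and the two bonds that break. C9-N4 has made 22% of its change in bond order at the transition state of the (methoxycarbonyl)methyl member, and N5-C6 has made 21% of its change in bond order. At the transition state of the (methoxycarbonyl)methyl member, C9-N4 and N5-C6 are about equally far along.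

Then the other oxygen-bearing member. On average the two breaking bonds stand at 24% of their change in bond order at the transition state of the hydroxymethyl member.

Then the two plain chains. On average the two breaking bonds stand at 22% of their change in bond order at the transition state of the ethyl member, and on average the two breaking bonds stand at 22% of their change in bond order at the transition state of the propyl member.

Next, a length. I stay with the bond at the bridgehead that bears the group. The oxygen-bearing pair has a C9-N4 distance of 1.69 Å at the transition state of the (methoxycarbonyl)methyl member and a C9-N4 distance of 1.69 Å at the transition state of the hydroxymethyl member. The plain chains have a C9-N4 distance of 1.69 Å at the transition state of the ethyl member and a C9-N4 distance of 1.68 Å at the transition state of the propyl member.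

One question remains: how evenly do the two breaking bonds change? The oxygen-bearing pair gives a synchronicity of 0.98 at the transition state of the (methoxycarbonyl)methyl member and a synchronicity of 0.99 at the transition state of the hydroxymethyl member. The plain chains give a synchronicity of 0.99 at the transition state of the ethyl member and a synchronicity of 0.99 at the transition state of the propyl member.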